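`C[SiH2:8][CH2:1][C@H:3](c1ccc(Cl)cc1)[F:4]`

A: Look at the reactant as drawn. Si8 carries a methyl group and two hydrogens, and it is joined to the methylene carbon C1. Next to C1 stands C3, which bears F4, one hydrogen and a benzene ring with a chlorine para to the chain.

B: Silicon and fluorine stand at the two ends of a two-carbon chain, then. What does the step do with them?

A: The step is `C[SiH2:8][CH2:1][C@H:3](c1ccc(Cl)cc1)[F:4]>>C[SiH2:8][F:4].Clc1ccc([CH:3]=[CH2:1])cc1`. Si8-F4 forms, while Si8-C1 and C3-F4 break, and C1-C3 rises to a double bond. The step drawn here, read from left to right, is a four-centre beta-elimination of a 2-substituted ethylsilane.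

B: Which level located the structures?

A: The saddle point and the minima on both sides were optimised at B3LYP-D3(BJ)/def2-SVP. Every other level here is a single point on those geometries.

B: How high is that saddle point, what energy separates the two sides, and how far do both numbers differ from level to level?

A: Begin with the level of the geometries. What follows is electronic energy at B3LYP-D3(BJ)/def2-SVP in the gas phase, with each barrier counted from the reactant at its lowest located minimum, wherever nothing else is named. For this step the calculation gives a barrier of 31.3 kcal/mol at B3LYP-D3(BJ)/def2-SVP in the gas phase, in electronic energy, above the reactant at its lowest located minimum. The overall change comes to a reaction energy of -11.5 kcal/mol at B3LYP-D3(BJ)/def2-SVP in the gas phase, in electronic energy, between the separate, relaxed molecules of the two sides.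

B: Now the single points. What about PBE0-D3(BJ)/def2-TZVP?

A: The saddle point stands at a barrier of 30.3 kcal/mol at PBE0-D3(BJ)/def2-TZVP//B3LYP-D3(BJ)/def2-SVP in the gas phase, in electronic energy, above the reactant at its lowest located minimum. The overall change there is a reaction energy of -14.0 kcal/mol at PBE0-D3(BJ)/def2-TZVP//B3LYP-D3(BJ)/def2-SVP in the gas phase, in electronic energy, between the separate, relaxed molecules of the two sides.

B: Next, ωB97X-D/def2-SVP, which has the basis set of the geometry's own level.

A: That single point yields a barrier of 36.5 kcal/mol at ωB97X-D/def2-SVP//B3LYP-D3(BJ)/def2-SVP in the gas phase, in electronic energy, above the reactant at its lowest located minimum. The two sides are separated by a reaction energy of -7.6 kcal/mol at ωB97X-D/def2-SVP//B3LYP-D3(BJ)/def2-SVP in the gas phase, in electronic energy, between the separate, relaxed molecules of the two sides. With B3LYP-D3(BJ)/def2-SVP as the reference, ωB97X-D/def2-SVP//B3LYP-D3(BJ)/def2-SVP gives a barrier, counted from the reactant at its lowest located minimum, that is 5.2 kcal/mol higher, in electronic energy in the gas phase.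

B: And the same functional with the other basis set, ωB97X-D/def2-TZVP?

A: Here the saddle point comes out with a barrier of 32.6 kcal/mol at ωB97X-D/def2-TZVP//B3LYP-D3(BJ)/def2-SVP in the gas phase, in electronic energy, above the reactant at its lowest located minimum. The two sides are separated by a reaction energy of -16.0 kcal/mol at ωB97X-D/def2-TZVP//B3LYP-D3(BJ)/def2-SVP in the gas phase, in electronic energy, between the separate, relaxed molecules of the two sides. With B3LYP-D3(BJ)/def2-SVP as the reference, ωB97X-D/def2-TZVP//B3LYP-D3(BJ)/def2-SVP gives a barrier, counted from the reactant at its lowest located minimum, that is 1.3 kcal/mol higher, in electronic energy in the gas phase.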